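`CC(C)[N+:3]([B-:4](F)(F)[CH2:6][CH:5]=[CH2:9])=[CH2:8]>>CC(C)[N:3]([B:4](F)F)[CH2:8][CH2:9][CH:5]=[CH2:6]`

`N#CC[N+:3]([B-:4](F)(F)[CH2:6][CH:5]=[CH2:9])=[CH2:8]>>N#CC[N:3]([B:4](F)F)[CH2:8][CH2:9][CH:5]=[CH2:6]`

Taken from left to right as drawn, each of the two reactions is a transfer of the allyl group from boron to the imine carbon within the adduct of an allylborane with an imine, over a ring of six, giving an aminoborane.

Both reactions share one set of reacting atoms, N3, B4, C5, C6, C8 and C9, and the same bond changes among them. The left-hand side of each is a single molecule with two formal charges: N3 is positive and B4 is negative. N3 is doubly bonded to the methylene carbon C8 and singly bonded to B4, which bears two fluorine atoms and the allyl chain; C6 of that chain is the carbon on boron, and C5 is doubly bonded to the terminal carbon C9. The right-hand side of each is also a single molecule, free of formal charges, with B4 bonded to N3 and the two fluorine atoms. Its carbon chain runs from N3 through C8, C9 and C5 to C6 and ends in a terminal double bond. The new bond is C9-C8, and C6-B4 breaks. C9-C5 drops to a single bond, C5-C6 rises to a double bond, and N3-C8 drops to a single bond. The one group that is changed stands on N3, on both sides of each reaction: in the isopropyl member it is isopropyl, attached through its central carbon, and in the cyanomethyl member it is cyanomethyl, attached through its methylene carbon, which places the cyano group one carbon away from N3.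

What is compared throughout is the electronic reaction energy in the gas phase; the structures of reactants and products were optimised once, at B3LYP-D3(BJ)/def2-SVP, and both levels use them; right-hand side less left-hand side, taken between the reactant and the product, each at its lowest located minimum: that is either member's reaction energy; reaction energies are ranked with their signs, the more negative being the lower, and not ranked at 1.0 kcal/mol or less apart. The reaction energies at B3LYP-D3(BJ)/def2-SVP are -25.1 kcal/mol (the isopropyl member) and -28.2 kcal/mol (the cyanomethyl member); the difference comes to 3.1 kcal/mol, and the lower value belongs to the cyanomethyl member. The isopropyl member's reaction energy at ωB97M-V/def2-TZVP amounts to -25.1 kcal/mol, the cyanomethyl member's to -27.6 kcal/mol; the difference comes to 2.5 kcal/mol, and the lower value belongs to the cyanomethyl member. The cyanomethyl member's reaction energy less the isopropyl member's equals the energy of an exchange on paper, in which the cyanomethyl member's reaction runs forwards and the isopropyl member's backwards. From B3LYP-D3(BJ)/def2-SVP to ωB97M-V/def2-TZVP, 0.0 kcal/mol is the shift of the isopropyl member's reaction energy and +0.6 kcal/mol that of the cyanomethyl member's; the difference reads -3.1 kcal/mol at B3LYP-D3(BJ)/def2-SVP and -2.5 kcal/mol at ωB97M-V/def2-TZVP and so changes by 0.6 kcal/mol. For 182 counted pairs from 134 reactions of the class, signs aside, the median is 0.6 kcal/mol for a reaction energy's shift and 0.6 kcal/mol for a difference's change, and 1.0 kcal/mol bounds the change in eight pairs out of ten; 102 pairs can be ranked at B3LYP-D3(BJ)/def2-SVP, and at ωB97M-V/def2-TZVP the ranking is unchanged in 89, reversed in none and lost, as too close, in 13; the pairs counted for the class include this pair. If a further pair from the class is to be judged, take the difference as it stands at B3LYP-D3(BJ)/def2-SVP and use that value at ωB97M-V/def2-TZVP: eight pairs out of ten stay within 1.0 kcal/mol; in 89 of the 102 ranked pairs the lower member stays the same; in this class one reaction energy alone shifts no more than a difference changes: 0.6 kcal/mol against 0.6 kcal/mol in the median; what is measured is the change of level, not the error of either level. Held against that rule, this pair's difference changes by 0.6 kcal/mol, within the rule's 1.0 kcal/mol; the cyanomethyl member stays the lower member, at B3LYP-D3(BJ)/def2-SVP and at ωB97M-V/def2-TZVP.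

How often such an estimate holds was counted on some computed cases of the class; for further cases it may hold less often.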